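Question: follow the addition of `C#CBr` to `C[N-][N+]#CC(C)(C)C` along its computed path and say where the transition state lies, what its barrier is, and how the two new bonds develop.

Start at the reactant end, where the two molecules are still separate. With its labels the first partner is `CC(C)(C)[C:6]#[N+:7][N-:8]C`. C6 carries the tert-butyl group and is drawn with a triple bond to N7. N7 bears the formal positive charge. N8 bears the formal negative charge and a methyl group. The second partner is `Br[C:5]#[CH:9]`, an alkyne in which C5 holds the bromine atom and C9 holds a hydrogen atom. The product is `CC(C)(C)[c:6]1[n:7][n:8](C)[cH:9][c:5]1Br`, a ring of five atoms made up of C6, N7, N8, C9 and C5. Reading the two sides against each other gives the bonds that change. C6-C5 forms, which places the bromine-bearing carbon next to the carbon with the tert-butyl group. N8-C9 forms, which joins the methylated nitrogen to the carbon that keeps its hydrogen. Inside the partners, the triple bonds C6-N7 and C5-C9 are each drawn with reduced order in the ring.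

Three things are open. Where on the path does the transition state come? How high is the barrier? Does the change take place in a single sweep, and how far have C6-C5 and N8-C9 each come at the top?

Two conventions are needed for the walk along the path. For the bonds, charges are IAO charges and bond orders are Wiberg bond orders in the IAO basis. For the energies, barriers are counted from the complex of the two partners; unless something else is named they are given in electronic energy, in the gas phase, at B3LYP-D3(BJ)/def2-SVP.

Look at the two gaps between the partners near the start of the stretch: at 2% of the stretch of the path in which the bonds change the electronic energy at B3LYP-D3(BJ)/def2-SVP in the gas phase is 8.4 kcal/mol above the complex of the two partners, with C6-C5 at 2.67 Å (bond order 0.08), N8-C9 at 2.57 Å (0.09).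

The next thing to locate is the top of the profile. In the calculation, the transition state comes at 19% of the stretch of the path in which the bonds change. By the measure of bond change, judged by how far the bond changes have come, the transition state is early. The climb to it amounts to a barrier of 10.3 kcal/mol in electronic energy above the complex of the two partners at B3LYP-D3(BJ)/def2-SVP in the gas phase. A single-point energy on the same geometries yields a barrier of 11.7 kcal/mol in electronic energy above the complex of the two partners at ωB97M-V/def2-TZVP//B3LYP-D3(BJ)/def2-SVP in the gas phase.

How do the two new bonds compare at that top? The computed bond orders show that at the transition state, C6-C5 and N8-C9 are about equally far along. As for the form of the whole change, along the path the bonds change in one stage.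

Beyond the top, the midpoints of the two new bonds are worth marking: C6-C5 reaches half of its change at 49% of the stretch of the path in which the bonds change, and N8-C9 reaches half of its change at 52% of that stretch.

What remains is to look at the ring at a point on the product side, again through the two new bonds and the energy: at 74% of the stretch of the path in which the bonds change the electronic energy at B3LYP-D3(BJ)/def2-SVP in the gas phase is 53.0 kcal/mol below the complex of the two partners, with C6-C5 at 1.70 Å (bond order 0.98), N8-C9 at 1.70 Å (0.95).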